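In `C[SiH:1](C)[O:5]/[CH:6]=[CH:2]\[C:7](c1ccccc1F)=[O:4]>>C[SiH:1](C)[O:4]/[C:7](c1ccccc1F)=[CH:2]\[CH:6]=[O:5]`, the silicon atom Si1 carries two methyl groups and one hydrogen and is bonded to O5, which stands on C6. As drawn, from left to right, this step is a 1,5-shift of a silyl group between the two oxygens of a silyl enol ether of a 1,3-dicarbonyl compound. The reactant is a silyl enol ether with its double bond between C6 and C2; each of these two carbons bears one hydrogen, and O5 and C7 are drawn cis across that bond. C7 is the carbonyl carbon of an aryl ketone: it is double-bonded to O4 and joined to a phenyl ring with a fluorine on the ring carbon next to the point of attachment. Three carbons, C6, C2 and C7, lie between the two oxygens. From left to right, Si1 passes from O5 to O4: the O5-Si1 bond breaks and the O4-Si1 bond forms. O4-C7 drops to a single bond, C7-C2 rises to a double bond, C2-C6 drops to a single bond, and C6-O5 rises to a double bond. The product is a silyl enol ether with O4 on C7, the carbon that bears the fluorinated phenyl ring, and O4 and C6 are drawn cis across the C7-C2 double bond. C6, with its one hydrogen and O5, is an aldehyde group. Each barrier stands above the reactant at its lowest located minimum; one level serves throughout, B3LYP-D3(BJ)/def2-SVP, and the energies are electronic; the geometries are those optimised in the gas phase, and a solvent model enters by single-point energies on them. This step's barrier stands at 6.8 kcal/mol in a conductor-like polarizable continuum model of acetonitrile and at 6.6 kcal/mol in the SMD (solvation model based on density) continuum model of acetonitrile; that makes a shift of -0.2 kcal/mol. With 171 steps of this class counted, the shifts centre on a median of -0.2 kcal/mol, with eight of ten inside -0.3 kcal/mol to -0.2 kcal/mol; this step is one of the counted; it lies at the upper edge of that span. As for a further step of this class, take 0.2 kcal/mol off its barrier in the conductor-like model of acetonitrile to estimate the one in the SMD model of acetonitrile, the margin being 0.1 kcal/mol (so far does the span reach from its median); that margin is on the change of model alone. For the step at hand, 6.8 kcal/mol less 0.2 kcal/mol gives 6.6 kcal/mol, the very value computed in the SMD model of acetonitrile, to the tenth; had nothing been taken off, 0.2 kcal/mol would lie between the two.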